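`O=[N+]([O-])c1ccc([C:9]#[N+:1][O-:4])cc1.CS[CH:5]=[CH2:3]`

Two bonds have to be made in this cycloaddition: C9-C3 forms and O4-C5 forms. The partners are the nitrile oxide `O=[N+]([O-])c1ccc([C:9]#[N+:1][O-:4])cc1`, whose reacting atoms C9, N1 and O4 stand in a row at one end of a ring bearing a nitro group, and the vinyl sulfide `CS[CH:5]=[CH2:3]`, in which C5 carries the methylthio group and C3 is the unsubstituted methylene end. In the product `CS[C@@H:5]1[O:4][N:1]=[C:9](c2ccc([N+](=O)[O-])cc2)[CH2:3]1` the five labelled atoms make up one ring. As drawn, the triple bond C9-N1 drops to a double bond, and the double bond C3-C5 drops to a single bond. No bond is broken outright. The reacting atoms form a ring of five at the transition state.

The drawn structures leave several matters open. Where on the path does the energy reach its top? How long are the two new bonds there? Do they change together, or one after the other? And how high is the barrier?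

Some conventions are needed for what comes next. Throughout, bond orders are Wiberg bond orders in the IAO basis and charges are IAO charges. As for the energies, barriers are counted from the complex of the two partners; unless something else is named they are given in electronic energy, in the gas phase, at B3LYP-D3(BJ)/def2-SVP.

The place to look at is the region of the energy maximum, with attention to the two contacts between the partners, carbon to carbon and oxygen to carbon. In the computed path, 25% into the stretch of the path in which the bonds change, the electronic energy at B3LYP-D3(BJ)/def2-SVP in the gas phase stands at 13.8 kcal/mol above the complex of the two partners; C9-C3 is 2.23 Å long (bond order 0.27), O4-C5 is 2.57 Å long (0.14). On the position of the saddle point itself, the transition state comes at 26% of the stretch of the path in which the bonds change. By the same criterion, judged by how far the bond changes have come, the transition state is early.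

The height of the climb is the next question. The optimised saddle point corresponds to a barrier of 13.7 kcal/mol in electronic energy above the complex of the two partners at B3LYP-D3(BJ)/def2-SVP in the gas phase. A single-point evaluation on the same geometries yields a barrier of 17.0 kcal/mol in electronic energy above the complex of the two partners at ωB97M-V/def2-TZVP//B3LYP-D3(BJ)/def2-SVP in the gas phase.

Beyond the top, the thing to watch is each new bond on its own, on the side of the path that leads to the ring. What do the two lengths and bond orders look like there, and where does the energy stand relative to the complex? According to the calculation, 76% into the stretch of the path in which the bonds change, the electronic energy at B3LYP-D3(BJ)/def2-SVP in the gas phase stands at 14.8 kcal/mol below the complex of the two partners; C9-C3 is 1.58 Å long (bond order 0.93), O4-C5 is 1.98 Å long (0.58).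

This leaves the question of sequence, which is better put to the whole course of each bond's change than to any single point. For the carbon-carbon contact, C9-C3 reaches half of its change at 38% of the stretch of the path in which the bonds change. For the oxygen-carbon contact, O4-C5 reaches half of its change at 63% of that stretch. Whether an intermediate separates the two events is a distinct matter, and on it the finding is that the path runs in one stage. As to the sequence within that path, along the path C9-C3 changes before O4-C5.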